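How much does a barrier depend on the level of theory if I keep the saddle point and switch only the level?

In `O=C1CC[N+:3](=[CH2:4])[N-:5]1.Cl[C:7]#[CH:9]>>O=C1CC[N:3]2[CH2:4][C:7](Cl)=[CH:9][N:5]12`, two bonds have to be made, C4-C7 and N5-C9, and none of the drawn bonds has to be broken outright. Look at what that does to the drawing. On the left, N3 bears the formal plus charge and a double bond to the methylene carbon C4, while N5, its neighbour in the five-membered ring, bears the formal minus charge and is also joined to the carbonyl carbon. In the other molecule, C7 bears the chlorine and C9 the hydrogen. C4-N3 drops to a single bond. C7-C9, drawn triple on the left, is drawn double on the right. A second five-membered ring closes through N3, C4, C7, C9 and N5, and the chlorine stays on C7, now a ring carbon.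

As drawn, from left to right, this step is a 1,3-dipolar cycloaddition of an azomethine imine to an alkyne.

The saddle point and the minima on both sides were optimised at B3LYP-D3(BJ)/def2-SVP. Every other level here is a single point on those structures. Where a level's name carries a second name behind two slashes, that second name is the level of the geometry. So there are three things to ask. How high is the barrier at the geometry's own level? What do the other levels give for the same structures? How large is each shift, and in which direction?

Energies are given in electronic energy at B3LYP-D3(BJ)/def2-SVP in the gas phase and a barrier is counted from the separated molecules, unless something else is named. Let us begin at home, where the step has a barrier of 6.0 kcal/mol in electronic energy above the separated molecules at B3LYP-D3(BJ)/def2-SVP in the gas phase. Now the single points, one at a time. The first of them yields a barrier of 11.3 kcal/mol in electronic energy above the separated molecules at B3LYP/6-31G(d)//B3LYP-D3(BJ)/def2-SVP in the gas phase. Keeping that basis set and changing the functional's treatment gives a barrier of 4.5 kcal/mol in electronic energy above the separated molecules at B3LYP-D3(BJ)/6-31G(d)//B3LYP-D3(BJ)/def2-SVP in the gas phase. Turning to the other basis set, the calculation arrives at a barrier of 9.6 kcal/mol in electronic energy above the separated molecules at B3LYP-D3(BJ)/def2-TZVP//B3LYP-D3(BJ)/def2-SVP in the gas phase.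

The far end of the step deserves the same care, so take the whole reaction, from the two molecules to the bicyclic product. Its home value is a reaction energy of -65.8 kcal/mol in electronic energy between the separate, relaxed molecules of the two sides at B3LYP-D3(BJ)/def2-SVP in the gas phase. The first single point has a reaction energy of -60.7 kcal/mol in electronic energy between the separate, relaxed molecules of the two sides at B3LYP/6-31G(d)//B3LYP-D3(BJ)/def2-SVP in the gas phase. The second has a reaction energy of -66.7 kcal/mol in electronic energy between the separate, relaxed molecules of the two sides at B3LYP-D3(BJ)/6-31G(d)//B3LYP-D3(BJ)/def2-SVP in the gas phase. The third has a reaction energy of -57.3 kcal/mol in electronic energy between the separate, relaxed molecules of the two sides at B3LYP-D3(BJ)/def2-TZVP//B3LYP-D3(BJ)/def2-SVP in the gas phase.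

Now back to the barrier, to answer your question directly, with the levels in the same order. In electronic energy in the gas phase, the change from B3LYP-D3(BJ)/def2-SVP to B3LYP/6-31G(d)//B3LYP-D3(BJ)/def2-SVP raises the barrier, counted from the separated molecules, by 5.3 kcal/mol. Next, in electronic energy in the gas phase, the change from B3LYP-D3(BJ)/def2-SVP to B3LYP-D3(BJ)/6-31G(d)//B3LYP-D3(BJ)/def2-SVP lowers the barrier, counted from the separated molecules, by 1.5 kcal/mol. Finally, in electronic energy in the gas phase, the change from B3LYP-D3(BJ)/def2-SVP to B3LYP-D3(BJ)/def2-TZVP//B3LYP-D3(BJ)/def2-SVP raises the barrier, counted from the separated molecules, by 3.6 kcal/mol.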